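What did the forecaster have in front of it? Two drawn molecules, the list of bonds that change, the level and the medium. It had no energy, no length and no charge from any calculation. I start from the same drawings.

Partner A is `[CH2:1]=[CH:9]/[CH:3]=[CH:5]/F`, which bears C1, C3, C5 and C9, and partner B is `O=C/[CH:4]=[CH:6]/C(F)(F)F`, which bears C4 and C6. In the drawing, C1 is a methylene end and C5 carries a fluorine. C4 carries the aldehyde group and C6 carries the trifluoromethyl group. The product is `O=C[C@@H:4]1[CH2:1][CH:9]=[CH:3][C@@H:5](F)[C@H:6]1C(F)(F)F`, a ring of six atoms as drawn. C1-C4 forms. C5-C6 forms. C1-C9, C3-C5 and C4-C6 each drop to a single bond, and C9-C3 rises to a double bond.

Now the forecast, retold briefly. The forecaster reasoned that the aldehyde group and the trifluoromethyl group both pull density away from C4 and C6. It thought that the fluorine on C5 withdraws through the sigma frame but also pushes lone-pair density into the four-carbon chain. The forecaster concluded that C1 should be the more nucleophilic end. From that pairing it expected a moderate barrier.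

On the geometry, the forecaster argued that C1 and C4 carry little and could approach closely. It reasoned that bringing C5 and C6 near each other would cost more in repulsion, since both carry substituents, and that their orbital pairing should be the less favourable one. The forecaster therefore pictured C1-C4 as the shorter of the two contacts and expected C5-C6 to be the longer one. The forecaster judged that the saddle point should be central, because it thought the bonds would still be long while some charge would already have moved.

That is all the drawings gave it. I turn to the optimised saddle point. Its reacting atoms form a ring of six atoms, exo and with the aldehyde's carbonyl group s-cis to the C4-C6 double bond, and it carries a single imaginary frequency of 415i cm-1.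

I take the methylene end of partner A and its contact with the aldehyde-bearing carbon. The optimised structure has C1-C4 at 2.43 Å at the transition state. On this distance, the forecast of 2.15 Å for C1-C4 is 0.28 Å shorter than the calculated value.

Next the contact between the two substituted carbons. Here I find C5-C6 at 2.11 Å. The forecast of 2.45 Å for C5-C6 is 0.34 Å longer than the calculated value.

Which way do the electrons go? I look at the frontier orbitals, where the gap from the HOMO of partner A to the LUMO of partner B at B3LYP-D3(BJ)/def2-SVP, 3.7 eV, is smaller than the gap from the HOMO of partner B to the LUMO of partner A at B3LYP-D3(BJ)/def2-SVP, 6.8 eV. Before I quote a charge I fix the convention: charges are IAO charges and bond orders are Wiberg bond orders in the IAO basis, at B3LYP-D3(BJ)/def2-SVP. With that settled, partner A has given up 0.17 e of charge at the transition state.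

Now the energy. I need a convention here as well: what follows is electronic energy at ωB97M-V/def2-TZVP on geometries from B3LYP-D3(BJ)/def2-SVP in the gas phase wherever nothing else is named, with each barrier counted from the separated molecules. What does it cost to bend each partner into the shape it has at the saddle point? In the calculation, the electronic distortion energy of partner A at B3LYP-D3(BJ)/def2-SVP in the gas phase, 18.6 kcal/mol, is larger than that of partner B, 11.9 kcal/mol. Against that cost stands an electronic interaction energy of -22.8 kcal/mol between the two distorted partners at the transition state at B3LYP-D3(BJ)/def2-SVP in the gas phase. The functionals spread widely on the same geometry, from a 6.0 kcal/mol barrier in electronic energy above the separated molecules at PBE0-D3(BJ)/def2-SVP//B3LYP-D3(BJ)/def2-SVP in the gas phase to a 14.3 kcal/mol barrier in electronic energy above the separated molecules at M06-2X/def2-TZVP//B3LYP-D3(BJ)/def2-SVP in the gas phase. The reference value is a 15.5 kcal/mol barrier in electronic energy above the separated molecules at ωB97M-V/def2-TZVP//B3LYP-D3(BJ)/def2-SVP in the gas phase. For the height of this climb, the blind forecast of 21.0 kcal/mol for the barrier in electronic energy above the separated molecules at ωB97M-V/def2-TZVP//B3LYP-D3(BJ)/def2-SVP in the gas phase lies 5.5 kcal/mol over the calculated value.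

On the far side of the saddle point lies a reaction energy of -47.7 kcal/mol in electronic energy between the separate, relaxed molecules of the two sides at ωB97M-V/def2-TZVP//B3LYP-D3(BJ)/def2-SVP in the gas phase.

One question is left: where on the path does the saddle point stand? I ask the bond orders. By that count, C1-C4 stands at 28% of its change in bond order at the transition state, and C5-C6 stands at 41% of its change in bond order. As a mean, the two forming bonds have made 34% of their change in bond order on average. About the place on the path, the blind forecast that the transition state would be central does not hold: this is an early transition state.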